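Four bonds have to change in `CO[C:6]1=[N:2][C@H:4](c2ccc(F)cc2)[CH2:3]1>>CO[C:6](/[N:2]=[CH:4]\c1ccc(F)cc1)=[CH2:3]`, and C3-C4 is the one that has to break. No new bond forms between atoms that start apart. The other three bonds are already there and change their order: C3-C6 rises to a double bond, N2-C4 rises to a double bond, and C6-N2 drops to a single bond.

Take the reactant as a synthetic chemist draws it. C6 carries the methoxy group and is double-bonded to N2. N2 is joined to C4, which carries one hydrogen and the para-fluorophenyl group. C3 is a methylene joined to both C4 and C6. Counting round, that is a ring of four atoms, three carbons and one nitrogen, and C4 is its one stereocentre. The four bonds on my list are the four bonds of this ring, so every ring bond has a part in the step.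

Now let C3-C4 break on the drawing. The ring is gone and a chain is left: C3 at one end as a methylene, then C6 with its methoxy group, then N2, then C4 with its hydrogen and aryl group. The chain holds two double bonds, C3-C6 at one end and N2-C4 at the other, with the single bond C6-N2 between them. C4 carries a double bond in the product, so its stereocentre is gone, and as drawn C6 and the aryl group stand cis across N2-C4. C3 keeps its two hydrogens and C4 keeps its one, so no hydrogen moves. The methoxy group stays on C6 and the aryl group stays on C4. No atom enters or leaves, so reactant and product are isomers, and the drawing needs one molecule and no reagent.

What does it cost to open this ring?

No structure was relaxed in a solvent: each number there rests on single points at the gas-phase geometries and is set against the gas phase; energies are electronic, at B3LYP-D3(BJ)/def2-SVP, the barrier counted from the minimum at the reactant end of the path; 0.5 kcal/mol or less counts as about the same.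

For this ring opening the calculation finds a barrier of 36.8 kcal/mol in the gas phase.

In acetonitrile the conductor-like model raises the barrier by 0.1 kcal/mol and SMD raises it by 1.1 kcal/mol: the first counts as about the same as in the gas phase.

In toluene the conductor-like model leaves the barrier unchanged to the tenth of a kcal/mol and SMD raises it by 1.1 kcal/mol: the first counts as about the same as in the gas phase.

In the conductor-like model the barrier comes out about the same in acetonitrile and in toluene: 0.1 kcal/mol apart.

Charges are IAO charges.

The labelled atoms are the four ring atoms of the reactant as drawn, N2, C3, C4 and C6: C3-C4 breaks, C3-C6 rises to a double bond, N2-C4 rises to a double bond, and C6-N2 drops to a single bond.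

Signs aside, the labelled atoms bear 0.13 e more charge at the transition state than at the reactant end of the path.

Take 100 steps computed alike whose labelled atoms bear over 0.10 e more charge, signs aside, at the transition state: acetonitrile in the conductor-like model lowers the barrier in 64 of them, leaves it about the same in 20 and raises it in 16; this step is among the 20 with about the same barrier; in SMD acetonitrile raises this step's barrier.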